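`C[C:4](=[O:8])[O:6][CH2:1][CH2:7]c1ccco1`

Read the groups off first: C1 is a methylene carbon bound to the ester oxygen O6, C7 is the methylene carbon beside it and carries a furan ring through the ring carbon next to the ring oxygen, and C4 is the acetyl carbon, with a methyl group on it and O8 as its carbonyl oxygen. Drawn out, the step is `C[C:4](=[O:8])[O:6][CH2:1][CH2:7]c1ccco1>>C[C:4]([OH:8])=[O:6].c1coc([CH:7]=[CH2:1])c1`. As drawn, from left to right, this step is an ester pyrolysis (syn elimination of an acid from a carboxylic or carbonic ester).

Left side, one molecule: the acetate ester of a two-carbon alcohol chain that ends in the furan ring. Right side, two molecules: acetic acid and a furan with a vinyl group on that same ring carbon. New on the product side is H7-O8; gone are H7-C7 and C1-O6. H7 passes from C7 to O8, which makes O8 the hydroxyl oxygen of the acid. C7-C1 rises to a double bond, and that is the vinyl group, with C7 on the ring and C1 as its methylene end. O6-C4 rises to a double bond and C4-O8 drops to a single bond, which makes O6 the carbonyl oxygen of the acid. At the transition state H7, C7, C1, O6, C4 and O8 form a ring of six atoms. C7 carries one hydrogen besides H7, and C1 carries two hydrogens.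

All energies are electronic energies in the gas phase; reaction energies are differences between the separate, relaxed molecules of the two sides; the geometries come from B3LYP-D3(BJ)/def2-SVP and stay the same at both levels. From B3LYP/def2-SVP to B3LYP-D3(BJ)/def2-SVP this step's reaction energy goes from 11.8 kcal/mol to 16.2 kcal/mol: a shift of +4.4 kcal/mol. Within the class, over 220 counted steps, the median shift is +4.8 kcal/mol and eight of ten fall between +3.9 kcal/mol and +6.5 kcal/mol; this step is among those counted and lies inside that span. For a further step of this class, the reaction energy at B3LYP-D3(BJ)/def2-SVP is estimated as the one at B3LYP/def2-SVP plus 4.8 kcal/mol, allowing 1.7 kcal/mol (how far that span reaches from its median); such a margin covers the move from one level to the other and says nothing of the error left at the second. On this step: 11.8 kcal/mol plus 4.8 kcal/mol gives 16.6 kcal/mol; at B3LYP-D3(BJ)/def2-SVP the calculation gives 16.2 kcal/mol; the two values lie 0.4 kcal/mol apart, inside the margin.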